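Two bonds form and two break in `C[N@H+:1](c1cccc(Cl)c1)[BH3-:5].[CH2:8]=[O:6]>>C[N:1](c1cccc(Cl)c1)[BH2:5].[CH3:8][OH:6]`: H1-O6 and H5-C8 form, H1-N1 and B5-H5 break. The step drawn here, read from left to right, is a transfer of two hydrogens from an amine borane to a carbonyl group. On the left, N1 carries four groups: a methyl group, a benzene ring with chlorine in the meta position, H1 and B5. B5 carries three hydrogens, and H5 is one of them. The partner is formaldehyde, with two hydrogens on C8 and a double bond from C8 to O6. On the right, the former H1 stands on O6 and the former H5 on C8, so C8 carries three hydrogens and the partner has become methanol. N1 keeps its methyl group, its ring and B5, and B5 keeps two hydrogens. B5 and N1 stay bonded on both sides of the arrow. C8-O6 drops to a single bond. The ring and the methyl group gain no bond in the drawing and lose none. The two hydrogens leave two neighbouring atoms and arrive at the two ends of one double bond.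

Now the path itself. Unless something else is named, an energy here is an electronic energy at B3LYP-D3(BJ)/def2-SVP in the gas phase and a barrier is counted from the complex of the two partners; bond orders are Wiberg bond orders in the IAO basis. Look at the four bonds around H1 and H5: 26% of the way along the stretch of the path in which the bonds change, the electronic energy at B3LYP-D3(BJ)/def2-SVP in the gas phase lies 6.6 kcal/mol above the complex of the two partners; H1-O6 measures 1.57 Å (bond order 0.14), H5-C8 measures 1.67 Å (0.20), H1-N1 measures 1.05 Å (0.73), B5-H5 measures 1.27 Å (0.74).

Along this reaction, the path has a single stage. Where on the path does the transition state lie? The transition state lies at 40% of the stretch of the path in which the bonds change.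

How high does that point stand? The calculation gives a 7.9 kcal/mol barrier above the complex of the two partners, in electronic energy at B3LYP-D3(BJ)/def2-SVP in the gas phase. Beside it stands a 12.6 kcal/mol barrier above the complex of the two partners, in electronic energy at ωB97M-V/def2-TZVP//B3LYP-D3(BJ)/def2-SVP in the gas phase.

How far have the bonds come at that point? Judged by how far the bond changes have come at the transition state, 35% on average (under 40% early, over 60% late), the transition state is early; the per cent of the stretch says where it lies on the way, which is another measure. And how do B5-H5 and H5-C8 stand against each other there? B5-H5 and H5-C8 are about equally far along at the transition state.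

The bonds at H1 come next. Do H1-O6 and H1-N1 change together, or one after the other? Along the path H1-O6 and H1-N1 change together. H1-O6 has made half of its change by 48% of the stretch of the path in which the bonds change, and H1-N1 has made half of its change by 48% of that stretch.

Back on the path, the same four bonds around H1 and H5 stand like this: 73% of the way along the stretch of the path in which the bonds change, the electronic energy at B3LYP-D3(BJ)/def2-SVP in the gas phase lies 10.8 kcal/mol below the complex of the two partners; H1-O6 measures 0.98 Å (bond order 0.77), H5-C8 measures 1.11 Å (0.86), H1-N1 measures 1.72 Å (0.10), B5-H5 measures 1.79 Å (0.10).

From the point at 73% of that stretch the energy has 11.7 kcal/mol yet to fall to the minimum at the product end of the path. The whole path comes to a -22.5 kcal/mol reaction energy between the minima at the two ends of the path, in electronic energy at B3LYP-D3(BJ)/def2-SVP in the gas phase.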